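Through which of two shapes, chair or boat, does the allyl group of this aryl ether pass from oxygen to the ring with the smaller barrier, and how far apart do the two barriers lie?

The starting molecule is `c1ccc(-[c:12]2[cH:2][cH:4][c:13]([O:6][CH2:3][CH:1]=[CH2:11])[cH:9][cH:10]2)cc1`. O6 is bonded to the ring carbon C13 and to the allyl chain. The chain begins at the methylene C3, which is joined to C1, and C1 carries the terminal methylene C11 through a double bond. C13 has two ring neighbours, C4 and C9, and each of them bears a hydrogen and no other group. The phenyl group stands on C12, the ring carbon opposite C13, and it is bonded to none of the atoms C13, O6, C3, C1, C11 and C4. The allyl chain carries only hydrogens on C3, C1 and C11.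

The reaction as drawn is `c1ccc(-[c:12]2[cH:2][cH:4][c:13]([O:6][CH2:3][CH:1]=[CH2:11])[cH:9][cH:10]2)cc1>>c1ccc([C:12]2=[CH:2][C@@H:4]([CH2:11][CH:1]=[CH2:3])[C:13](=[O:6])[CH:9]=[CH:10]2)cc1`. The atoms C4, C13, O6, C3, C1 and C11 form a chain whose two ends are C4 and C11, so C11 reaching C4 closes a ring of six. C4-C11 forms and O6-C3 breaks. C13-O6 rises to a double bond, C3-C1 rises to a double bond and C1-C11 drops to a single bond. In the ring, C4-C13 and C4-C2 each drop to a single bond, and C2-C12 rises to a double bond. The product is `[CH2:3]=[CH:1][CH2:11][C@@H:4]1[CH:2]=[C:12](c2ccccc2)[CH:10]=[CH:9][C:13]1=[O:6]`, a ring ketone in which C4 carries a hydrogen and the allyl chain. That chain is now attached through C11 and ends in C3, the reverse of its attachment in the reactant.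

The fork lies in the shape of the ring, since the bonds drawn as forming and breaking are the same on both paths. At the saddle point of the chair path the six ring atoms lie roughly as in the chair form of cyclohexane, and at that of the boat path roughly as in its boat form.

From these structures the forecaster reasoned that the chair would carry no eclipsing penalty. It reasoned that the boat would suffer weaker overlap between the breaking and the forming bond. The forecaster judged that the phenyl group on C12 would act equally on both paths. It thought that the allyl chain would offer no substituent to favour the boat. The forecaster thought that the ring would reduce the difference between the two shapes. The forecaster expected that the chair path would have the lower barrier, and it guessed a definite size for the gap.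

Unless something else is named, an energy here is an electronic energy at ωB97M-V/def2-TZVP on geometries from B3LYP-D3(BJ)/def2-SVP in the gas phase and a barrier is counted from the reactant at its lowest located minimum. As for the order of the two barriers, the blind forecast that the chair path would have the lower barrier holds: the barrier in electronic energy above the reactant at its lowest located minimum at ωB97M-V/def2-TZVP//B3LYP-D3(BJ)/def2-SVP in the gas phase on the boat path, 45.3 kcal/mol, is higher than that on the chair path, 40.5 kcal/mol. The blind forecast of 5.0 kcal/mol for the gap by which the chair path would lie below the other, both barriers taken in electronic energy above the reactant at its lowest located minimum at ωB97M-V/def2-TZVP//B3LYP-D3(BJ)/def2-SVP in the gas phase, came out 0.2 kcal/mol too large, which counts as a hit.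

Next comes each path up to its saddle point. For the progress of the bonds, the bond orders are of Wiberg's kind, in the IAO basis, at B3LYP-D3(BJ)/def2-SVP. Along the reaction coordinate, the transition state is central in both paths. Take the chair path: at the chair transition state, O6-C3 is further along than C4-C11. The boat path poses the same question of its two bonds: at the boat transition state, O6-C3 is further along than C4-C11. Set side by side, the two paths are about the same in the mean share of their change in bond order that the two forming and breaking bonds have made, the share of its change in bond order that C4-C11 has made and the share of its change in bond order that O6-C3 has made, all at the transition state.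

In the calculation, the chair path is favoured over the boat path, of the paths computed, and the barrier in electronic energy above the reactant at its lowest located minimum at ωB97M-V/def2-TZVP//B3LYP-D3(BJ)/def2-SVP in the gas phase of the boat path lies 4.8 kcal/mol above that of the chair path.

The next question is the synchronicity: the synchronicity at the boat transition state, 0.64, is smaller than that at the chair transition state, 0.71. Both paths end at the one product, and the reaction energy in electronic energy between the reactant and the product, each at its lowest located minimum at ωB97M-V/def2-TZVP//B3LYP-D3(BJ)/def2-SVP in the gas phase on the chair path, 9.4 kcal/mol, and that on the boat path, 9.4 kcal/mol, are about the same. Last comes the pair of barriers from the method used for the geometries: the barrier in electronic energy above the reactant at its lowest located minimum at B3LYP-D3(BJ)/def2-SVP in the gas phase on the boat path, 37.9 kcal/mol, is higher than that on the chair path, 34.5 kcal/mol.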